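`CC(=O)[C@]1(C)C[C@@H:7]2[CH:5]=[CH:4][C@H:2]1[C:9](=O)[O:8]2`

Start at the two carbons that lose the bridge. C2 carries one hydrogen, the lactone carbonyl carbon C9, the alkene carbon C4 and the ring carbon that bears both a methyl and an acetyl group. C7 carries one hydrogen, the lactone oxygen O8, the alkene carbon C5 and a methylene group. The carbon ring has six members, and a lactone bridge spans it.

The step as drawn is `CC(=O)[C@]1(C)C[C@@H:7]2[CH:5]=[CH:4][C@H:2]1[C:9](=O)[O:8]2>>O=[C:9]=[O:8].CC(=O)[C@]1(C)C[CH:7]=[CH:5][CH:4]=[CH:2]1`. C2-C9 and C7-O8 break, and the bridge leaves as carbon dioxide. C2-C4, C5-C7 and O8-C9 each rise to a double bond, and C4-C5 drops to a single bond. The step drawn here, read from left to right, is a retro-Diels-Alder loss of carbon dioxide from the bicyclic adduct of a 2-pyrone and an alkene.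

How high is the barrier to losing that bridge? Is it one number, or several? What happens to it when vibrations and temperature enter, and what happens when the method changes on the same structures?

For what follows, unless the sentence names something else, read every energy as electronic energy at ωB97M-V/def2-TZVP on geometries from B3LYP-D3(BJ)/def2-SVP in the gas phase and every barrier as measured from the reactant at its lowest located minimum. Starting from bare electronic energy, the loss of the bridge faces a barrier that comes to 37.5 kcal/mol above the reactant at its lowest located minimum, in electronic energy at ωB97M-V/def2-TZVP//B3LYP-D3(BJ)/def2-SVP in the gas phase.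

Zero-point energy is the vibrational energy that a molecule keeps even in its lowest state. With that term in place, the step has a barrier that comes to 34.8 kcal/mol above the reactant at its lowest located minimum, in electronic energy with zero-point energy at ωB97M-V/def2-TZVP//B3LYP-D3(BJ)/def2-SVP in the gas phase. Next comes a barrier that comes to 35.2 kcal/mol above the reactant at its lowest located minimum, in enthalpy at ωB97M-V/def2-TZVP//B3LYP-D3(BJ)/def2-SVP in the gas phase. Moving on to free energy, the calculation shows a barrier that comes to 34.2 kcal/mol above the reactant at its lowest located minimum, in free energy (harmonic, 1 atm) at ωB97M-V/def2-TZVP//B3LYP-D3(BJ)/def2-SVP in the gas phase. A separate treatment of the low modes gives a barrier that comes to 34.4 kcal/mol above the reactant at its lowest located minimum, in free energy (low modes after Grimme, 1 atm) at ωB97M-V/def2-TZVP//B3LYP-D3(BJ)/def2-SVP in the gas phase. Changing the standard state leaves the step with a barrier that comes to 34.2 kcal/mol above the reactant at its lowest located minimum, in free energy (harmonic, 1 M) at ωB97M-V/def2-TZVP//B3LYP-D3(BJ)/def2-SVP in the gas phase. The same change, made with the low modes treated separately, gives a barrier that comes to 34.4 kcal/mol above the reactant at its lowest located minimum, in free energy (low modes after Grimme, 1 M) at ωB97M-V/def2-TZVP//B3LYP-D3(BJ)/def2-SVP in the gas phase.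

Now keep the structures and swap the method. On the geometries optimised at B3LYP-D3(BJ)/def2-SVP, the saddle point's and those of the minima on both sides, the barrier in electronic energy above the reactant at its lowest located minimum in the gas phase comes to 30.4 kcal/mol at B3LYP-D3(BJ)/def2-SVP, 29.9 kcal/mol at B3LYP-D3(BJ)/6-31G(d), 28.0 kcal/mol at B3LYP-D3(BJ)/def2-TZVP and 37.5 kcal/mol at ωB97M-V/def2-TZVP. How far do the other two basis sets move the number from the level that supplied the geometries? Set against B3LYP-D3(BJ)/def2-SVP, B3LYP-D3(BJ)/6-31G(d)//B3LYP-D3(BJ)/def2-SVP moves the barrier, counted from the reactant at its lowest located minimum, by 0.5 kcal/mol: the two values count as about the same; both barriers are in electronic energy in the gas phase. Set against B3LYP-D3(BJ)/def2-SVP, B3LYP-D3(BJ)/def2-TZVP//B3LYP-D3(BJ)/def2-SVP lowers the barrier, counted from the reactant at its lowest located minimum, by 2.4 kcal/mol; both barriers are in electronic energy in the gas phase.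

Where does the step lead? The step has a reaction energy of -8.1 kcal/mol between the minima at the two ends of the path, in electronic energy at B3LYP-D3(BJ)/def2-SVP in the gas phase. The same step has a reaction energy of -5.0 kcal/mol between the minima at the two ends of the path, in electronic energy at ωB97M-V/def2-TZVP//B3LYP-D3(BJ)/def2-SVP in the gas phase.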